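`COC(OC)[N+:9]([B-:3](F)(F)[CH2:7][CH:2]=[CH2:4])=[CH2:6]>>COC(OC)[N:9]([B:3](F)F)[CH2:6][CH2:4][CH:2]=[CH2:7]`

`COC(=O)C[N+:9]([B-:3](F)(F)[CH2:7][CH:2]=[CH2:4])=[CH2:6]>>COC(=O)C[N:9]([B:3](F)F)[CH2:6][CH2:4][CH:2]=[CH2:7]`

The two reactions drawn here belong to one class: read from left to right, each is a transfer of the allyl group from boron to the imine carbon within the adduct of an allylborane with an imine, over a ring of six, giving an aminoborane.

Both reactants share one core: N9 carries a double bond to the methylene carbon C6 and a single bond to B3, with a formal positive charge on N9 and a formal negative charge on B3. B3 bears two fluorine atoms and an allyl group, attached through C7, in which C2 links C7 to the terminal alkene carbon C4. In both reactions the new bond C4-C6 forms and C7-B3 breaks; C2-C7 rises to a double bond, C4-C2 drops to a single bond and N9-C6 drops to a single bond. The one group that is changed stands on N9. In the dimethoxymethyl member, N9 holds a carbon bearing one hydrogen and two methoxy groups; in the (methoxycarbonyl)methyl member, it holds a methylene carbon bearing a methyl ester group. N9 is an atom of the ring, belongs to neither C4-C6 nor C7-B3, and lies next to C6 and next to B3. The products are neutral aminoboranes: B3 keeps its two fluorine atoms and is bonded to N9, and N9 carries the group of its member and an alkenyl chain that runs C6, C4, C2, C7.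

Gaps of 1.0 kcal/mol or less are left uncalled; a barrier means, for both members, the height above the reactant at its lowest located minimum; each structure is optimised at B3LYP-D3(BJ)/def2-SVP, and the harmonic frequencies are computed on it at the same level; all barriers here come from one level, B3LYP-D3(BJ)/def2-SVP, in the gas phase; a free energy here means 298.15 K and an ideal gas at 1 atm for every molecule.

The barriers in electronic energy are 2.4 kcal/mol for the dimethoxymethyl member and 4.4 kcal/mol for the (methoxycarbonyl)methyl member: the two lie 2.0 kcal/mol apart, and the dimethoxymethyl member has the lower barrier.

In free energy one finds a barrier of 4.2 kcal/mol for the dimethoxymethyl member and of 6.0 kcal/mol for the (methoxycarbonyl)methyl member; the gap is 1.8 kcal/mol, and the lower barrier is the dimethoxymethyl member's.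

Going from electronic energy to free energy, the barrier of the dimethoxymethyl member moves by +1.8 kcal/mol, that of the (methoxycarbonyl)methyl member by +1.6 kcal/mol; with its sign, as the (methoxycarbonyl)methyl member's barrier less the dimethoxymethyl member's, the gap reads +2.0 kcal/mol and then +1.8 kcal/mol: a move of 0.2 kcal/mol.

Among 182 counted pairs that 134 reactions of the class form, the same change of the kind of energy moves a barrier by 1.6 kcal/mol in the median and a pair's gap by 0.3 kcal/mol, sizes without sign; eight of ten gaps move by 0.6 kcal/mol or less; of the 117 pairs with a called gap in electronic energy the order is the same in free energy for 106, the other way round for none and too close to call for 11; the class's count takes in this pair too.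

When a further pair of the class is taken up, the gap in free energy is estimated as the gap in electronic energy, plus or minus 0.6 kcal/mol in eight cases of ten; the barriers themselves move at least twice as far: 1.6 kcal/mol in the median against 0.3 kcal/mol; these numbers are on the change of the kind of energy alone, not on how true the harmonic treatment is.

This pair's gap moves by 0.2 kcal/mol, within the allowance of 0.6 kcal/mol; the pair's order holds: the dimethoxymethyl member has the lower barrier in electronic energy and in free energy.

How often such an estimate holds was counted on some computed cases of the class; for further cases it may hold less often.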